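`COc1cccc([Si:2](C)(C)[CH2:8][C:6]#[N:7])c1`

The silicon atom Si2 carries four groups in the reactant: two methyl groups, a phenyl ring with a methoxy group meta to silicon, and the methylene carbon C8. C8 in turn bears the cyano group, C6 bonded to N7 by a triple bond. Si2 is thus joined to N7 through the chain of C8 and C6, and N7 carries no other group. The step is drawn as `COc1cccc([Si:2](C)(C)[CH2:8][C:6]#[N:7])c1>>COc1cccc([Si:2](C)(C)[N:7]=[C:6]=[CH2:8])c1`.

The step drawn here, read from left to right, is a 1,3 shift of silicon from carbon to nitrogen in alpha-silyl nitriles.

Reading the two sides against each other, Si2-C8 breaks and Si2-N7 forms. C8-C6 rises to a double bond, and C6-N7, triple on the left, is double on the right. C6 thereby stands between two double bonds, C8 remains a methylene end, and the two methyl groups and the aryl ring stay on silicon. The drawing gives the bonds that change and says nothing about the energy of that change.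

The saddle point and the minima on both sides were optimised at B3LYP-D3(BJ)/def2-SVP in the gas phase. Two further levels, M06-2X/6-311+G(d,p) and M06-2X/def2-TZVP, enter as single points on those geometries. How high does the saddle point stand at the level that located it? What does each single point give for the same saddle point, and how far does each stand from the first value?

Energies are given in electronic energy at B3LYP-D3(BJ)/def2-SVP in the gas phase and a barrier is counted from the reactant at its lowest located minimum, unless something else is named. The calculation assigns this shift of silicon a 54.9 kcal/mol barrier above the reactant at its lowest located minimum, in electronic energy at B3LYP-D3(BJ)/def2-SVP in the gas phase. The first single point yields a 54.5 kcal/mol barrier above the reactant at its lowest located minimum, in electronic energy at M06-2X/6-311+G(d,p)//B3LYP-D3(BJ)/def2-SVP in the gas phase. The second single point returns a 51.9 kcal/mol barrier above the reactant at its lowest located minimum, in electronic energy at M06-2X/def2-TZVP//B3LYP-D3(BJ)/def2-SVP in the gas phase.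

What separates the two ends of the step? The optimised minima have a reaction energy that comes to 7.4 kcal/mol between the reactant and the product, each at its lowest located minimum, in electronic energy at B3LYP-D3(BJ)/def2-SVP in the gas phase. For the same pair of structures, the first single point yields a reaction energy that comes to 10.6 kcal/mol between the reactant and the product, each at its lowest located minimum, in electronic energy at M06-2X/6-311+G(d,p)//B3LYP-D3(BJ)/def2-SVP in the gas phase. The second single point returns a reaction energy that comes to 7.8 kcal/mol between the reactant and the product, each at its lowest located minimum, in electronic energy at M06-2X/def2-TZVP//B3LYP-D3(BJ)/def2-SVP in the gas phase.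

How large is the shift of the barrier at each single point, set against the level of the geometry? In electronic energy in the gas phase, the change from B3LYP-D3(BJ)/def2-SVP to M06-2X/6-311+G(d,p)//B3LYP-D3(BJ)/def2-SVP moves the barrier, counted from the reactant at its lowest located minimum, by 0.4 kcal/mol: the two values count as about the same. For the second single point, in electronic energy in the gas phase, the change from B3LYP-D3(BJ)/def2-SVP to M06-2X/def2-TZVP//B3LYP-D3(BJ)/def2-SVP lowers the barrier, counted from the reactant at its lowest located minimum, by 3.0 kcal/mol.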